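`N[C:9](=O)[O:3]O.C[C:4](C)=[CH2:2]`

The bonds to make, C4-C9 and C2-O3, and the bond to break, C9-O3, all lie in `N[C:9](=O)[O:3]O.C[C:4](C)=[CH2:2]>>C[C:4](C)([C:9](N)=O)[CH2:2][O:3]O`. In this step, as in every member of its class, a carbon-carbon bond forms, a carbon-oxygen bond forms, a carbon-oxygen bond breaks and a carbon-carbon double bond becomes a single bond; the members are steps that start from two molecules, all from a public data set and recomputed here. Membership goes by the changing bonds and by which of them share an atom, not by what else the molecules bear; the largest member has 10 non-hydrogen atoms. One molecule, `N[C:9](=O)[O:3]O`, has a carbonyl carbon, C9, whose three neighbours are an amino nitrogen, the carbonyl oxygen and O3. O3 is bonded in turn to a further oxygen that carries a hydrogen, giving an oxygen-oxygen chain at C9. The other molecule, `[CH2:2]=[C:4](C)C`, is isobutene: C4 bears two methyl groups and a double bond to C2, and C2 is a methylene end with two hydrogens. The two fragments of the oxygen-rich molecule land on the two ends of the double bond: C9, with its amino nitrogen and carbonyl oxygen, on C4, and O3, with its hydroxy end, on C2. C4-C2 drops to a single bond. At the saddle point, C4, C9, O3 and C2 make up a ring of four atoms. The product, `C[C:4](C)([CH2:2][O:3]O)[C:9](N)=O`, has C4 as a carbon with four carbon neighbours, C9 as the carbon of a primary amide group and C2 as a methylene carbon bearing a hydroperoxide group. On geometries from B3LYP-D3(BJ)/def2-SVP throughout: electronic energies in the gas phase, with barriers from the separated molecules. The barrier of this step: 62.4 kcal/mol at M06-2X/def2-TZVP; 60.3 kcal/mol at ωB97M-V/def2-TZVP; the move, -2.1 kcal/mol. Its class, 179 steps computed alike, has a median of -2.8 kcal/mol for that change, with eight of ten from -4.1 kcal/mol to -1.7 kcal/mol: this step lies inside that span. For a next step of this class computed alike, add the class's median to its barrier at M06-2X/def2-TZVP and allow 1.3 kcal/mol either way for the barrier at ωB97M-V/def2-TZVP: eight of ten or more of the counted steps lay inside. Left as it stands, this step's 62.4 kcal/mol at M06-2X/def2-TZVP lies 2.1 kcal/mol from its barrier at ωB97M-V/def2-TZVP; with the median added the sum reads 59.6 kcal/mol and misses by 0.7 kcal/mol: within the allowance. This step is itself among the 179 steps counted.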